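In the sulfoxide `CC[C:2]([CH2:6]C)(CCC#N)[S@@:4](C)=[O:3]`, the sulfur S4 carries a methyl group and the oxygen O3, and it is bound to C2, a quaternary carbon. Besides S4, C2 bears an ethyl group, a cyanoethyl chain and C6, the methylene carbon of a second ethyl group. C6 holds a methyl group, the hydrogen H6 and one further hydrogen. The cyano group stands at the end of its chain, two methylene carbons away from C2. The step runs `CC[C:2](CCC#N)([CH2:6]C)[S@@:4](C)=[O:3]>>CC/[C:2](CCC#N)=[CH:6]/C.C[S:4][OH:3]`. The step drawn here, read from left to right, is a sulfoxide syn elimination. The C2-S4 bond breaks, which parts the sulfur from the carbon skeleton. The H6-C6 bond breaks as well, and H6 passes to O3, where the H6-O3 bond forms. C6-C2 rises to a double bond in `C/[CH:6]=[C:2](/CC)CCC#N`, where C2 now bears the ethyl group and the cyanoethyl chain, and C6 the methyl group and one hydrogen. In `C[S:4][OH:3]`, S4 now bears the methyl group and a hydroxyl group, its bond to O3 drawn single. On geometries from B3LYP-D3(BJ)/def2-SVP throughout: electronic energies in the gas phase, with barriers from the reactant at its lowest located minimum. The barrier of this step: 21.9 kcal/mol at B3LYP-D3(BJ)/def2-SVP; 34.6 kcal/mol at ωB97M-V/def2-TZVP; the move, +12.7 kcal/mol. Computed alike, 121 steps of its class show a median move of +12.1 kcal/mol; eight of ten moves range from +10.0 kcal/mol to +14.5 kcal/mol: this step lies inside that span. The class's median added to the barrier at B3LYP-D3(BJ)/def2-SVP estimates the barrier at ωB97M-V/def2-TZVP for a next step computed alike, 2.4 kcal/mol being the allowance: in eight of ten cases or more a counted step stayed within the allowance. If nothing is added, this step's barrier at B3LYP-D3(BJ)/def2-SVP is 12.7 kcal/mol off the one at ωB97M-V/def2-TZVP; the sum with the median is 34.0 kcal/mol, 0.6 kcal/mol the distance left: within the allowance. This step does not belong to the 121 steps counted.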